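Two bonds have to be made in `Br[c:2]1o[cH:8][cH:7][cH:6]1.COC(=O)OC[CH:4]=[O:3]>>COC(=O)OC[C@@H:4]1[C@H:8]2O[C@:2](Br)([CH:6]=[CH:7]2)[O:3]1`: C8-C4 and C2-O3 form. C2 carries the bromine and, like C8, sits next to the ring oxygen of the furan, while C4 and O3 are the carbon and the oxygen of the aldehyde group. Among the bonds already there, C8-C7, C6-C2 and C4-O3 drop to a single bond, and C7-C6 rises to a double bond. In the product, C4 and O3 bridge C8 and C2, and the old ring oxygen stays bonded to both of these carbons. The carbonate side chain on C4 stays as drawn.

As drawn, from left to right, this step is a hetero-Diels-Alder reaction of a diene with a heterodienophile.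

In the calculation, the reacting atoms at the transition state form a ring of six atoms, and its shape is endo. What remains open is a matter of numbers. How high is the barrier of this step, from which starting point is it counted, and what does the level of theory do to it?

The height comes first, and it needs a convention. The level is ωB97M-V/def2-TZVP//B3LYP-D3(BJ)/def2-SVP in the gas phase, the energies are given in electronic energy and a barrier is counted from the separated molecules, unless something else is named. The step then has a barrier that comes to 21.2 kcal/mol above the separated molecules, in electronic energy at ωB97M-V/def2-TZVP//B3LYP-D3(BJ)/def2-SVP in the gas phase.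

The two partners also form a complex, and that minimum at the reactant end of the path is a starting point of its own. What does the count look like from there? From that minimum, the step has a barrier that comes to 25.0 kcal/mol above the complex of the two partners, in electronic energy at ωB97M-V/def2-TZVP//B3LYP-D3(BJ)/def2-SVP in the gas phase.

How far apart do the two zeros lie at the level of the geometries? Counted from the complex of the two partners the barrier in electronic energy at B3LYP-D3(BJ)/def2-SVP in the gas phase is 5.6 kcal/mol higher than counted from the separated molecules. Keep basis-set superposition in mind: with a double-zeta basis, partners that sit close use each other's basis functions, so the complex and the saddle point both come out a few kcal/mol too low relative to the separated molecules.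

Now the structures stay fixed and only the level changes. What does each level give for the same saddle point? One set of structures, the saddle point and the minima on both sides as optimised at B3LYP-D3(BJ)/def2-SVP, gives a barrier in electronic energy above the separated molecules in the gas phase of 19.1 kcal/mol at B3LYP-D3(BJ)/def2-SVP, 18.9 kcal/mol at M06-2X/6-31G(d), 18.3 kcal/mol at PBE0-D3(BJ)/def2-TZVP, 21.1 kcal/mol at ωB97X-D/def2-SVP and 21.2 kcal/mol at ωB97M-V/def2-TZVP.

How does each of these compare with the level of the geometries themselves? For one of them, going from B3LYP-D3(BJ)/def2-SVP to M06-2X/6-31G(d)//B3LYP-D3(BJ)/def2-SVP, in electronic energy in the gas phase, moves the barrier, counted from the separated molecules, by 0.2 kcal/mol: the two values count as about the same. Next, going from B3LYP-D3(BJ)/def2-SVP to PBE0-D3(BJ)/def2-TZVP//B3LYP-D3(BJ)/def2-SVP, in electronic energy in the gas phase, moves the barrier, counted from the separated molecules, by 0.8 kcal/mol: the two values count as about the same. Finally, going from B3LYP-D3(BJ)/def2-SVP to ωB97X-D/def2-SVP//B3LYP-D3(BJ)/def2-SVP, in electronic energy in the gas phase, raises the barrier, counted from the separated molecules, by 2.0 kcal/mol.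

Where does the step lead, once the bicyclic product `COC(=O)OC[C@H]1O[C@@]2(Br)C=C[C@@H]1O2` has formed? The step has a reaction energy that comes to 0.7 kcal/mol between the minima at the two ends of the path, in electronic energy at ωB97M-V/def2-TZVP//B3LYP-D3(BJ)/def2-SVP in the gas phase. The same path shows a reaction energy that comes to 7.0 kcal/mol between the minima at the two ends of the path, in electronic energy at B3LYP-D3(BJ)/def2-SVP in the gas phase.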